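In the furan `CO[c:8]1[cH:6][cH:2]o[cH:3]1`, a methoxy group sits on C8, and C8 is bonded directly to C3, one of the two ring carbons next to the ring oxygen. The other such carbon, C2, carries a hydrogen, as does its neighbour C6. In the aldehyde `CCC[CH:5]=[O:1]`, the carbonyl carbon C5 carries a propyl group and a hydrogen and is double-bonded to O1. The step as drawn is `CO[c:8]1[cH:6][cH:2]o[cH:3]1.CCC[CH:5]=[O:1]>>CCC[C@@H:5]1[C@H:3]2O[C@H:2]([CH:6]=[C:8]2OC)[O:1]1`. Two bonds form, C3-C5 and C2-O1. C5-O1 drops to a single bond, C3-C8 and C6-C2 each drop to a single bond, and C8-C6 rises to a double bond. As drawn, from left to right, this step is a hetero-Diels-Alder reaction of a diene with a heterodienophile.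

At the saddle point, the reacting atoms form a ring of six atoms, and the shape is endo, with propyl as the reference group. The saddle point and the minima on both sides were optimised at B3LYP-D3(BJ)/def2-SVP, and each further level named below is a single point on those geometries. Two questions are open. How high is the barrier at each level? And what sign does the reaction energy take at each?

Here the level is B3LYP-D3(BJ)/def2-SVP in the gas phase, energies are told in electronic energy and a barrier is measured from the separated molecules, save where something else is named. The geometry's own level gives a barrier of 18.9 kcal/mol at B3LYP-D3(BJ)/def2-SVP in the gas phase, in electronic energy, above the separated molecules. For the step as a whole, the calculation finds a 0.5 kcal/mol reaction energy at B3LYP-D3(BJ)/def2-SVP in the gas phase, in electronic energy, between the separate, relaxed molecules of the two sides.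

What does the first single point make of the same structures? It yields a barrier of 25.5 kcal/mol at B3LYP/6-31G(d)//B3LYP-D3(BJ)/def2-SVP in the gas phase, in electronic energy, above the separated molecules. Between the two sides of the step, it places a 5.7 kcal/mol reaction energy at B3LYP/6-31G(d)//B3LYP-D3(BJ)/def2-SVP in the gas phase, in electronic energy, between the separate, relaxed molecules of the two sides. From B3LYP-D3(BJ)/def2-SVP to B3LYP/6-31G(d)//B3LYP-D3(BJ)/def2-SVP the barrier, counted from the separated molecules, rises by 6.6 kcal/mol; both barriers are in electronic energy in the gas phase.

The second single point turns to another functional and another basis set. Here the saddle point stands at a barrier of 20.2 kcal/mol at M06-2X/6-311+G(d,p)//B3LYP-D3(BJ)/def2-SVP in the gas phase, in electronic energy, above the separated molecules. The two sides of the step are separated by a -3.9 kcal/mol reaction energy at M06-2X/6-311+G(d,p)//B3LYP-D3(BJ)/def2-SVP in the gas phase, in electronic energy, between the separate, relaxed molecules of the two sides. From B3LYP-D3(BJ)/def2-SVP to M06-2X/6-311+G(d,p)//B3LYP-D3(BJ)/def2-SVP the barrier, counted from the separated molecules, rises by 1.3 kcal/mol; both barriers are in electronic energy in the gas phase.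

What remains is the third single point, on the same basis set as the second. Its result for the saddle point is a barrier of 21.1 kcal/mol at ωB97X-D/6-311+G(d,p)//B3LYP-D3(BJ)/def2-SVP in the gas phase, in electronic energy, above the separated molecules. For the step as a whole, it returns a -2.1 kcal/mol reaction energy at ωB97X-D/6-311+G(d,p)//B3LYP-D3(BJ)/def2-SVP in the gas phase, in electronic energy, between the separate, relaxed molecules of the two sides. From B3LYP-D3(BJ)/def2-SVP to ωB97X-D/6-311+G(d,p)//B3LYP-D3(BJ)/def2-SVP the barrier, counted from the separated molecules, rises by 2.2 kcal/mol; both barriers are in electronic energy in the gas phase.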